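`C[C:1]#[N+:9][CH2-:3].CC(=O)OC[C:4]#[C:8]C`

How high is the barrier of the step below, and what does that number become from one kind of energy to the next?

The nitrile carbon C1 carries a methyl group and is triple-bonded to the cationic nitrogen N9, which bears C3, a methylene carbon with a formal negative charge. In the alkyne, C4 carries a methylene group tied to the oxygen of an acetate ester, while C8 carries a methyl group. The step as drawn is `C[C:1]#[N+:9][CH2-:3].CC(=O)OC[C:4]#[C:8]C>>CC(=O)OC[C:4]1=[C:8](C)[CH2:3][N:9]=[C:1]1C`. As drawn, from left to right, this step is a 1,3-dipolar cycloaddition of a nitrile ylide to an alkyne. Two bonds form, C1-C4 and C3-C8. The product is drawn with a five-membered ring that holds one nitrogen. C4-C8 is a triple bond in the alkyne and a double bond in the product, and C1-N9 likewise drops from a triple to a double bond.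

The forecaster reasoned that the ylide would donate electrons into the empty orbital of the alkyne. It judged that neither group on the triple bond would activate it much. The forecaster expected an electron-poor partner to react over a lower barrier, and it reasoned that nitrile ylides were among the most reactive dipoles. The forecaster pictured C3 as already bent and ready to bond. For the reaction energy the forecaster expected a negative value, since two strong sigma bonds should replace one alkyne pi bond and the weak pi bonding of the ylide.

What follows is electronic energy at ωB97M-V/def2-TZVP on geometries from B3LYP-D3(BJ)/def2-SVP in the gas phase wherever nothing else is named, with each barrier counted from the separated molecules. The calculation finds a barrier in electronic energy above the separated molecules at ωB97M-V/def2-TZVP//B3LYP-D3(BJ)/def2-SVP in the gas phase that comes to 8.0 kcal/mol. On the height of the saddle point, the blind forecast of 11.0 kcal/mol for the barrier in electronic energy above the separated molecules at ωB97M-V/def2-TZVP//B3LYP-D3(BJ)/def2-SVP in the gas phase was 3.0 kcal/mol too high.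

Zero-point energy is the energy of vibration that a molecule retains even in its lowest vibrational state. With this term included, the saddle point stands at a barrier in electronic energy with zero-point energy above the separated molecules at ωB97M-V/def2-TZVP//B3LYP-D3(BJ)/def2-SVP in the gas phase that comes to 8.9 kcal/mol. Enthalpy is the next kind of energy, with a barrier in enthalpy above the separated molecules at ωB97M-V/def2-TZVP//B3LYP-D3(BJ)/def2-SVP in the gas phase that comes to 8.6 kcal/mol. Free energy comes next, and there the step has a barrier in free energy (harmonic, 1 atm) above the separated molecules at ωB97M-V/def2-TZVP//B3LYP-D3(BJ)/def2-SVP in the gas phase that comes to 21.4 kcal/mol. Going from electronic energy to free energy (harmonic, 1 atm) at B3LYP-D3(BJ)/def2-SVP in the gas phase raises the barrier, counted from the separated molecules, by 13.4 kcal/mol. The treatment of the low modes is the next choice, which leads to a barrier in free energy (low modes after Grimme, 1 atm) above the separated molecules at ωB97M-V/def2-TZVP//B3LYP-D3(BJ)/def2-SVP in the gas phase that comes to 21.8 kcal/mol. The standard state is the last choice, and the harmonic treatment then has a barrier in free energy (harmonic, 1 M) above the separated molecules at ωB97M-V/def2-TZVP//B3LYP-D3(BJ)/def2-SVP in the gas phase that comes to 19.5 kcal/mol. With the low modes treated as before, the step shows a barrier in free energy (low modes after Grimme, 1 M) above the separated molecules at ωB97M-V/def2-TZVP//B3LYP-D3(BJ)/def2-SVP in the gas phase that comes to 20.0 kcal/mol.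

The step ends with a reaction energy of -98.7 kcal/mol in electronic energy between the separate, relaxed molecules of the two sides at ωB97M-V/def2-TZVP//B3LYP-D3(BJ)/def2-SVP in the gas phase. The blind forecast of -62.0 kcal/mol for the reaction energy in electronic energy between the separate, relaxed molecules of the two sides at ωB97M-V/def2-TZVP//B3LYP-D3(BJ)/def2-SVP in the gas phase was 36.7 kcal/mol too high. The path shows a reaction energy of -92.3 kcal/mol in electronic energy between the minima at the two ends of the path at ωB97M-V/def2-TZVP//B3LYP-D3(BJ)/def2-SVP in the gas phase. The path also has a reaction energy of -86.3 kcal/mol in electronic energy between the minima at the two ends of the path at B3LYP-D3(BJ)/def2-SVP in the gas phase.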